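`N#CC/[CH:6]=[CH:4]\[CH2:9][O:8][C:2]#[N:1]>>N#CC[C@@H:6]([CH:4]=[CH2:9])[N:1]=[C:2]=[O:8]`

`C1CCC(/[CH:6]=[CH:4]\[CH2:9][O:8][C:2]#[N:1])C1>>C1CCC([C@@H:6]([N:1]=[C:2]=[O:8])[CH:4]=[CH2:9])C1`

One class holds both reactions shown: taken from left to right as drawn, either one is a [3,3]-sigmatropic rearrangement of an allylic cyanate or thiocyanate to an isocyanate or isothiocyanate.

The single change between the two structures is the group on C6: the cyanomethyl member carries a cyanomethyl group there, the cyclopentyl member a cyclopentyl group. On the left-hand side of each reaction stands an allylic cyanate, with the cyanate group attached through O8 to the methylene carbon C9. C9 is bonded to C4, and C4 is double-bonded to C6. On the right-hand side stands an isocyanate, with its nitrogen N1 bonded to C6 and a methylene end at C9. The same bonds change in both reactions. The right-hand side has the new bond N1-C6, and O8-C9 is lost. C2-O8 rises to a double bond, C4-C9 rises to a double bond, and C4-C6 drops to a single bond. N1-C2 is a triple bond on the left-hand side and a double bond on the right-hand side. The varied group sits directly on C6, an atom whose bonds change, on both sides of each reaction. In the cyanomethyl member, a methylene carbon links the cyano group to C6. In the cyclopentyl member, one carbon of the five-membered ring is bonded to C6.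

A reaction energy is, for both members, the difference between the reactant and the product, each at its lowest located minimum, left-hand side subtracted from right-hand side; the reaction energies compared are electronic ones, from the single level B3LYP-D3(BJ)/def2-SVP; reaction energies are ranked with their signs, the more negative being the lower, and not ranked at 1.0 kcal/mol or less apart; the same structures, those optimised in the gas phase, are used in both media. In the gas phase, -31.3 kcal/mol is computed as the reaction energy of the cyanomethyl member, -30.2 kcal/mol as that of the cyclopentyl member, so that the cyanomethyl member lies 1.1 kcal/mol lower. In a conductor-like polarizable continuum model of toluene the reaction energy of the cyanomethyl member is -30.3 kcal/mol and that of the cyclopentyl member -28.6 kcal/mol: a difference of 1.7 kcal/mol, and the cyanomethyl member lies lower. Run the cyclopentyl member's reaction forwards and the cyanomethyl member's backwards, on paper: the energy of that exchange is the cyclopentyl member's reaction energy less the cyanomethyl member's. Putting the conductor-like model of toluene in place of the gas phase shifts the cyanomethyl member's reaction energy by +1.0 kcal/mol and the cyclopentyl member's by +1.6 kcal/mol; with its sign, the difference is +1.1 kcal/mol before and +1.7 kcal/mol after the change, 0.6 kcal/mol apart. In this class, where 205 pairs of 147 reactions are counted, one reaction energy shifts by 1.5 kcal/mol and a pair's difference by 0.2 kcal/mol (median sizes); in eight pairs out of ten the difference changes by 0.5 kcal/mol at most; a lower member can be named in the gas phase in 151 pairs: in the conductor-like model of toluene the same member is lower in 143, the other in none, and the call is too close in 8; this pair was itself counted. For one more pair from the class, the difference in the gas phase serves as the estimate in the conductor-like model of toluene, to within 0.5 kcal/mol eight times out of ten; of the 151 ranked pairs the ranking survives in 143; one reaction energy alone shifts by 1.5 kcal/mol in the median, at least double the 0.2 kcal/mol of a difference; the counts compare one setting with the other and give no verdict on the continuum model. Held against that rule, this pair's difference changes by 0.6 kcal/mol, outside the rule's 0.5 kcal/mol; the ranking is the same both times: the cyanomethyl member lies lower in the gas phase and in the conductor-like model of toluene.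

How often such an estimate holds was counted on some computed cases of the class; for further cases it may hold less often.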